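`c1cccc(CC2CCN(CC#Cc3c[n:2]c4[nH]c(=O)oc4c3)CC2)c1.C[CH2:5][Br:1]`

A: Two bonds change in this step, N2-C5 forms and C5-Br1 breaks: `c1cccc(CC2CCN(CC#Cc3c[n:2]c4[nH]c(=O)oc4c3)CC2)c1.C[CH2:5][Br:1]>>C(C#Cc1c[n+:2]([CH2:5]C)c2[nH]c(=O)oc2c1)N1CCC(CC1)Cc1ccccc1.[Br-:1]`.

B: The substrate holds three nitrogens. Which one takes up the ethyl group?

A: N2, the ring nitrogen of the six-membered ring, which is fused to the five-membered ring with the carbonyl group. C5 is the methylene carbon of the bromoethane. Both partners are neutral on the left; on the right N2 bears a formal positive charge and bromide a negative one. As drawn, the step is a halide displacement at carbon by the ring nitrogen of a pyridine-type ring.

B: How high is the barrier of this step? Does that number change with the kind of energy? And does it change with the zero of the count?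

A: Take the conventions first. Throughout, the measure is gas-phase electronic energy, from the isolated molecules, except where stated. The origin of both geometries and energies is the neural network potential OrbMol v2.

B: Then give me the plain value for the saddle point.

A: The calculation assigns it a barrier of 32.2 kcal/mol, in electronic energy, above the separated molecules. One starting conformer underlies the barrier.

B: Now replace the bare electronic energy by free energy. What becomes of that number?

A: Free energy (298 K, 1 atm, Grimme's treatment of low modes) in place of electronic energy raises the barrier measured from the isolated molecules by 14.0 kcal/mol. The free-energy value for the saddle point is a barrier of 46.2 kcal/mol, in free energy, above the separated molecules.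

B: What does the treatment of low modes after Grimme do?

A: It places each vibration's entropy between that of a harmonic oscillator and that of a free rotor, the softer the vibration the closer to the rotor, and it keeps zero-point energy and enthalpy harmonic.

B: And the zero? From where else can the count begin?

A: The same saddle point also carries a barrier of 38.7 kcal/mol, in electronic energy, above the partners' complex. The electronic barrier is 6.5 kcal/mol higher from the two partners' complex than from the separated molecules.

B: And that second zero in free energy?

A: There the saddle point has a barrier of 39.3 kcal/mol, in free energy, above the complex of both partners. The potential stands in for ωB97M-V/def2-TZVPD.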